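Start with the bonds that must be made and broken, and start from the reaction as drawn: `[OH+]=C([CH:1]=[CH2:8])/[CH:4]=[CH:9]/F>>OC1=[CH:4][C@H:9](F)[CH2:8][CH+:1]1`. What has to be made? C8-C9 forms, and it is the one new bond of the step. What has to be broken? Look closely and you find that nothing comes apart outright: C8-C1 drops to a single bond, and C4-C9 drops to a single bond as well.

Now walk through the reactant. At its centre you see a carbon with a double bond to oxygen, and that oxygen carries a hydrogen and the formal positive charge. Two arms hang from the central carbon. One is a plain vinyl group, with C1 next to the centre and C8 as the methylene end. The other has C4 next to the centre and C9 at its outer end, and C9 bears the fluorine, drawn trans to the central carbon across C4-C9.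

What does the new bond do to this chain? C8 and C9 are the outer ends of the two arms, so joining them closes a ring. The product as drawn holds a five-membered ring. Go round it and you pass the carbon with the hydroxyl group, then C4, C9, C8 and C1, and you are back where you began.

Where have the double bonds gone? The oxygen is now a hydroxyl group on a single bond, and its carbon is drawn with a double bond to C4. The formal positive charge is drawn on C1, which keeps one hydrogen. C9 holds a hydrogen and the fluorine and is a stereocentre, and C8 is a methylene group in the ring.

How high is the pass between the open chain and the ring?

Each number in a solvent rests on single points at the gas-phase geometries, in electronic energy at B3LYP-D3(BJ)/def2-SVP, and is set against the gas phase; the barrier is counted from the minimum at the reactant end of the path; up to 0.5 kcal/mol counts as about the same. The calculation finds a barrier of 20.5 kcal/mol in the gas phase for this ring closure. In acetonitrile the conductor-like model lowers the barrier by 1.1 kcal/mol and SMD lowers it by 2.6 kcal/mol. In toluene the conductor-like model lowers the barrier by 0.7 kcal/mol and SMD lowers it by 1.9 kcal/mol. Acetonitrile and toluene leave the barrier about where the other does, 0.4 kcal/mol apart, both in the conductor-like model. By charge is meant the IAO charge. The labelled atoms are C1, C4, C8 and C9, the carbons of the vinyl arms as drawn; at them C8-C9 forms, and C8-C1 and C4-C9 each drop to a single bond. At the transition state the labelled atoms bear 0.22 e less charge, signs aside, than at the reactant end of the path. Of every 100 steps computed alike whose labelled atoms bear over 0.10 e less charge, signs aside, at the transition state, acetonitrile in the conductor-like model lowers the barrier in 31, leaves it about the same in 36 and raises it in 33: this step is one of the 31 with the lower barrier; in SMD acetonitrile lowers this step's barrier.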